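Look at `C[C@:2](C(F)(F)C(F)(F)F)([CH2:3][CH:8]=[CH2:6])[CH:7]=[CH2:4]` with me and start from what is attached where. C2 is a quaternary carbon: it carries a methyl group, a pentafluoroethyl group, a vinyl arm made of C7 and C4, and an allyl arm made of C3, C8 and C6. You therefore have two terminal alkenes joined through C2 and C3.

What has to happen to reach `C/[C:2](C(F)(F)C(F)(F)F)=[CH:7]\[CH2:4][CH2:6][CH:8]=[CH2:3]`? The two methylene ends meet, and C6-C4 forms. In the middle of the chain C3-C2 breaks. The double bonds move over: C8-C3 rises to a double bond and C2-C7 rises to a double bond, while C6-C8 drops to a single bond and C7-C4 drops to a single bond. Where do the fluorinated group and the methyl group end up? They now sit on an alkene carbon, C2, and the product keeps one terminal alkene at C8 and C3.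

What does the saddle point look like? The reacting atoms form a ring of six atoms there, and its shape is a chair.

Now you need energies, and you need to know what they refer to. Here is the convention: the level is B3LYP-D3(BJ)/def2-SVP in the gas phase and the energies are given in electronic energy, unless something else is named; a barrier is counted from the reactant at its lowest located minimum. The saddle point and the minima on both sides were optimised at that level, and each further level is a single point on those structures.

How high is the barrier, and how far does the number differ from level to level? For this chair saddle point, keeping the structures of the saddle point and of the minima on both sides as B3LYP-D3(BJ)/def2-SVP gave them, the barrier in electronic energy above the reactant at its lowest located minimum in the gas phase is 27.7 kcal/mol at B3LYP-D3(BJ)/def2-SVP, 32.1 kcal/mol at M06-2X/6-31G(d) and 34.7 kcal/mol at ωB97M-V/def2-TZVP.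

How does each single-point level stand against the geometry's own? Set against B3LYP-D3(BJ)/def2-SVP, M06-2X/6-31G(d)//B3LYP-D3(BJ)/def2-SVP raises the barrier, counted from the reactant at its lowest located minimum, by 4.4 kcal/mol, both in electronic energy in the gas phase. Set against B3LYP-D3(BJ)/def2-SVP, ωB97M-V/def2-TZVP//B3LYP-D3(BJ)/def2-SVP raises the barrier, counted from the reactant at its lowest located minimum, by 7.0 kcal/mol, both in electronic energy in the gas phase.

And what does the step give back once C2 has become an alkene carbon? The geometry's own level yields a reaction energy of -4.6 kcal/mol in electronic energy between the separate, relaxed molecules of the two sides at B3LYP-D3(BJ)/def2-SVP in the gas phase. A single point returns a reaction energy of -3.1 kcal/mol in electronic energy between the separate, relaxed molecules of the two sides at M06-2X/6-31G(d)//B3LYP-D3(BJ)/def2-SVP in the gas phase. With the remaining level you get a reaction energy of -3.9 kcal/mol in electronic energy between the separate, relaxed molecules of the two sides at ωB97M-V/def2-TZVP//B3LYP-D3(BJ)/def2-SVP in the gas phase.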